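Student: In `c1csc([C:9]#[N+:8][O-:2])c1.O=C[C:5](Cl)=[CH2:1]>>O=C[C@@:5]1(Cl)[C:9](c2cccs2)=[N:8][O:2][CH2:1]1`, which molecule hands electrons to which, and what does the ring closure cost?

Tutor: Let us start with the frontier orbitals, and for that the two molecules need names. Partner A is `[O-:2][N+:8]#[C:9]c1cccs1`, which bears O2, N8 and C9, and partner B is `[CH2:1]=[C:5](Cl)C=O`, which bears C1 and C5. One convention before any energy: what follows is free energy (low modes after Grimme, 1 atm) at ωB97M-V/def2-TZVP on geometries from B3LYP-D3(BJ)/def2-SVP in the gas phase, with each barrier counted from the complex of the two partners, wherever nothing else is named. The calculation places the HOMO of partner A at -6.3 eV at B3LYP-D3(BJ)/def2-SVP and the LUMO of partner A at -1.7 eV at B3LYP-D3(BJ)/def2-SVP. For the other molecule it has the HOMO of partner B at -7.6 eV at B3LYP-D3(BJ)/def2-SVP and the LUMO of partner B at -2.4 eV at B3LYP-D3(BJ)/def2-SVP. Pairing the filled orbital of each molecule with the empty orbital of the other, the gap from the HOMO of partner A to the LUMO of partner B at B3LYP-D3(BJ)/def2-SVP, 4.0 eV, is smaller than the gap from the HOMO of partner B to the LUMO of partner A at B3LYP-D3(BJ)/def2-SVP, 5.9 eV.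

Now look at the structures. The step drawn here, read from left to right, is a 1,3-dipolar cycloaddition of a nitrile oxide to an alkene. Two bonds have to form, C9-C5 and O2-C1, and they close a ring of five atoms in the product. Which end meets which? The drawing settles that: O2 is joined to the methylene end C1, and C9 is joined to C5, the carbon bearing chlorine and the carbonyl group. C9 keeps its thiophene ring. C5-C1 drops to a single bond, and C9-N8, drawn triple in partner A, stands double in the product.

Then to the saddle point. By bond order is meant the Wiberg bond order in the IAO basis, by charge the IAO charge, at B3LYP-D3(BJ)/def2-SVP. How far apart are the reacting atoms there? The optimised structure has lengths of 2.27 Å for C9-C5 and 2.04 Å for O2-C1 at the transition state, and it carries a single imaginary frequency of 429i cm-1. How far have the new bonds come? C9-C5 has covered 25% of the way to its product bond order at the transition state, and O2-C1 has covered 37% of the way to its product bond order. On average the two forming bonds stand at 31% of their change in bond order, and this is an early transition state. Along the path the bonds change in one stage.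

Back to your question about electrons: which way does charge move? Partner A has given up 0.06 e of charge at the transition state, and partner B has taken up 0.06 e of charge at the transition state. What does it cost to bend each molecule into shape? The electronic distortion energy of partner A at B3LYP-D3(BJ)/def2-SVP in the gas phase, 20.2 kcal/mol, is larger than that of partner B, 6.4 kcal/mol. Between the two bent molecules the calculation finds an electronic interaction energy of -19.7 kcal/mol between the two distorted partners at the transition state at B3LYP-D3(BJ)/def2-SVP in the gas phase.

How high is the pass? The step carries a barrier of 18.4 kcal/mol at ωB97M-V/def2-TZVP//B3LYP-D3(BJ)/def2-SVP in the gas phase, in free energy (low modes after Grimme, 1 atm), above the complex of the two partners. And where does it end? The path closes with a -34.5 kcal/mol reaction energy at ωB97M-V/def2-TZVP//B3LYP-D3(BJ)/def2-SVP in the gas phase, in free energy (low modes after Grimme, 1 atm), between the minima at the two ends of the path.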